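The forecaster could see the structures, the bonds that change, the level of theory, the medium and what was asked. It could see no number of the calculation.

The step as drawn is `CC/[N:6]=[C:9](\C)[N:2](COC)[C:1](C)=O>>CC[N:6](/[C:9](C)=[N:2]/COC)[C:1](C)=O`.

As drawn, from left to right, this step is a 1,3-shift of an acyl group between the two nitrogens of an amidine.

In the reactant the acetyl group stands on N2, with C1 as its carbonyl carbon. N2 also carries the methoxymethyl group and is joined to C9. C9 bears a methyl group and a double bond to N6, and N6 carries the ethyl group. In the product C1 stands on N6, and the double bond lies between C9 and N2. C1-N6 forms, C1-N2 breaks, N2-C9 rises to a double bond and C9-N6 drops to a single bond.

What should the transition state look like? The forecaster pictured C1 passing from N2 to N6 through a cyclic arrangement of C1, N2, C9 and N6. It reasoned that the lone pair on N6 would add to C1 as C1-N2 stretched. The forecaster thought that the pi system of the amidine would simply relocate.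

Where should the saddle point lie along the path? The forecaster judged that the two ends were close in kind. It argued that they differed only in whether the acylated nitrogen carried the ethyl or the methoxymethyl group. The forecaster concluded that the step should be close to thermoneutral. The forecaster expected the breaking C1-N2 to stretch somewhat beyond the forming C1-N6. It concluded that the transition state would be central because C1-N2 and C1-N6 would be close in length and the energy profile flat.

What should the step cost? The forecaster expected a price for pyramidalizing the carbonyl carbon and for N2 giving up part of its conjugation. It reasoned that N6 would be a good internal nucleophile and that the departing nitrogen would activate the carbonyl. It guessed a figure for the barrier from that balance.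

Now the calculation, and the saddle point itself, which it locates with a single imaginary frequency of 278i cm-1. Take the bond that breaks. The structures along the path have a C1-N2 distance of 1.41 Å at the reactant end of the path and then a C1-N2 distance of 1.71 Å at the transition state. The forecast of 1.88 Å for C1-N2 was 0.17 Å too long.

The bond that forms comes next. Its two values are a C1-N6 distance of 1.41 Å at the product end of the path and a C1-N6 distance of 1.74 Å at the transition state. The forecast of 1.82 Å for C1-N6 was 0.08 Å too long, which counts as a hit.

How far have the changing bonds come at this point? For that question, bond orders are Wiberg bond orders in the IAO basis and charges are IAO charges, at B3LYP-D3(BJ)/def2-SVP. The optimised structure has C1-N6 with a bond order of 0.56 at the transition state and C1-N2 with a bond order of 0.60. C1-N6 has covered 50% of the way to its product bond order. C1-N2 has covered 47% of the way to its product bond order. The two forming and breaking bonds have made 49% of their change in bond order on average. The blind forecast that the transition state would be central holds: the saddle point is central.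

How do the two bonds relate to each other? C1-N6 and C1-N2 are about equally far along at the transition state, and the step has a synchronicity of 0.97 at the transition state. Along the path C1-N6 and C1-N2 change together, and the path runs in one stage. Of the stretching of the two forming and breaking bonds in the imaginary mode, C1-N6 makes up 57%. The amidine core of the same structure has N2-C9 with a bond order of 1.36 at the transition state and C9-N6 with a bond order of 1.47.

What happens to the charges? The two nitrogens carry N2 with a charge of -0.20 e at the reactant end of the path and N6 with a charge of -0.32 e. Then come N2 with a charge of -0.28 e at the transition state and N6 with a charge of -0.24 e. The carbon in transit has C1 with a charge of 0.43 e at the reactant end of the path and then C1 with a charge of 0.45 e at the transition state.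

One question remains: how high is the climb? Barriers are counted from the minimum at the reactant end of the path; unless something else is named they are given in electronic energy with zero-point energy, in the gas phase, at ωB97M-V/def2-TZVP//B3LYP-D3(BJ)/def2-SVP. The calculation gives a barrier in electronic energy with zero-point energy above the minimum at the reactant end of the path at ωB97M-V/def2-TZVP//B3LYP-D3(BJ)/def2-SVP in the gas phase that comes to 29.4 kcal/mol. The blind forecast of 28.0 kcal/mol for the barrier in electronic energy with zero-point energy above the minimum at the reactant end of the path at ωB97M-V/def2-TZVP//B3LYP-D3(BJ)/def2-SVP in the gas phase was 1.4 kcal/mol too low, which counts as a hit.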